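At the reactant end of the path no bond has started to change: there are two intact molecules, and what comes next can be read from how they are built. The step as drawn is `C[c:8]1[n:5][cH:3][cH:2][n:10][n:7]1.CN(C)/[CH:9]=[CH:1]/C=O>>CN(C)[C@@H:9]1[C@@:8]2(C)[N:5]=[CH:3][C@H:2]([N:10]=[N:7]2)[C@H:1]1C=O`. The step drawn here, read from left to right, is a Diels-Alder reaction of an azine with an alkene.

One molecule is a methyl-substituted triazine, and this is the azine of the step. The azine is a six-membered ring of three nitrogen atoms and three carbon atoms. Walking round it gives C8, N5, C3, C2, N10, N7, then back to C8. C8 carries the methyl group and has a nitrogen on each side, N5 and N7. C2 carries a hydrogen and sits between N10 and C3, and C3 carries a hydrogen as well. C8 and C2 stand across the ring from each other, with N5 and C3 on one route between them and N7 and N10 on the other.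

The other molecule is the alkene, with its double bond C9-C1 drawn trans. C9 carries a dimethylamino group and a hydrogen. C1 carries a formyl group and a hydrogen.

Two bonds form, C8-C9 and C2-C1. The ring carbon with the methyl group meets the alkene carbon with the dimethylamino group, and the ring carbon with the hydrogen meets the alkene carbon with the formyl group. No bond is drawn as breaking. C9-C1 drops to a single bond. N7-N10 rises to a double bond, and N5-C3 rises to a double bond. C8-N7, C8-N5, N10-C2 and C3-C2 each drop to a single bond.

In the product, C8 and C2 are the bridgeheads of a bicyclic skeleton, joined by three bridges: C9 and C1, N5 and C3, N7 and N10. C8 keeps its methyl group, C9 its dimethylamino group and C1 its formyl group. At the saddle point the carbonyl group on C1 is s-cis: its oxygen stands on the same side of its bond to C1 as the double bond C9-C1.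

A bond's progress is the share made of its change in Wiberg bond order from end to end of the path; the energies, electronic, in the gas phase, at B3LYP-D3(BJ)/def2-SVP, count from the complex of the two partners. The step has a barrier of 33.4 kcal/mol and a reaction energy of +16.3 kcal/mol. At the saddle point C8-C9 measures 2.42 Å (bond order 0.23) and C2-C1 measures 1.81 Å (bond order 0.62). 46%: so far, on the mean, the two forming bonds have come at the saddle point; over 422 steps of the class, computed alike, the median is 42%, and the middle eight tenths run from 39% to 45%: this step lies at the upper edge of that span, within a point of its end. Halved at the median of their reaction energies, -5.7 kcal/mol, these steps show a median of 41% at the saddle points of the more downhill half and of 44% in the other half: in this class the bonds have come less far at the saddle points of the more downhill steps; this step is of the less downhill half. Three classes, computed alike and ordered by their median reaction energies, each with that median and, behind it, the median of how far the bonds have come at its saddle points: 105 steps of the kind a 1,3-dipolar cycloaddition of a carbonyl oxide to an alkene: -52.4 kcal/mol, 21%; 2,211 steps of the kind a Claisen-type [3,3]-sigmatropic rearrangement of an allyl vinyl or allyl aryl ether, sulfide or amine: -16.3 kcal/mol, 44%; this step's own class, 422 steps: -5.7 kcal/mol, 42%. A next step of this step's class has 3 points to allow for around the class's median: eight of ten or more of its steps keep within that; less far the more downhill that next step is. With the geometries unchanged, a better level, ωB97M-V/def2-TZVP, gives this step a reaction energy of +7.2 kcal/mol. At ωB97M-V/def2-TZVP the median reaction energy for this step's class would be about -12 kcal/mol in place of -5.7 kcal/mol.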